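Student: In `Fc1ccccc1[C:9]#[N+:5][O-:3].C[C:2](C)=[CH2:1]>>C[C:2]1(C)[C:9](c2ccccc2F)=[N:5][O:3][CH2:1]1`, which bonds have to change, and what does each molecule bring to them?

Tutor: Two bonds have to be made, C9-C2 and O3-C1, and the multiple bonds C2-C1 and C9-N5 have to give up bond order. As drawn, from left to right, this step is a 1,3-dipolar cycloaddition of a nitrile oxide to an alkene. On the left stand the nitrile oxide `[O-:3][N+:5]#[C:9]c1ccccc1F` and the alkene `[CH2:1]=[C:2](C)C`. In the nitrile oxide, C9 is triply bonded to N5, N5 bears a formal positive charge, and O3, the terminal atom, bears a formal negative charge. C9 also carries a benzene ring, and the fluorine stands on the ring carbon next to the one bonded to C9. In the alkene, C2 carries two methyl groups and C1 is the methylene end of the double bond. The right side holds one molecule, `C[C:2]1(C)[CH2:1][O:3][N:5]=[C:9]1c1ccccc1F`, with no formal charges. Its ring has five atoms, and one oxygen and one nitrogen among them are neighbours. C2-C1 drops to a single bond. C9-N5, triple on the left, is drawn double on the right. The new bond C9-C2 joins the carbon bearing the fluorophenyl ring to the carbon bearing the two methyl groups. The new bond O3-C1 places the methylene group next to the ring oxygen.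

Electronic energies in the gas phase are used throughout; a reaction energy is the difference between the separate, relaxed molecules of the two sides; one set of geometries, optimised at B3LYP-D3(BJ)/def2-SVP, serves both levels. At B3LYP-D3(BJ)/def2-SVP this step's reaction energy is -39.7 kcal/mol; at ωB97M-V/def2-TZVP it is -45.9 kcal/mol; the shift is -6.2 kcal/mol. Within the class, over 1,539 counted steps, shifts run from -9.6 kcal/mol to -5.8 kcal/mol in eight cases of ten, with a median of -7.2 kcal/mol; among those counted, this step lies inside that span. With a further step of this class in hand, take 7.2 kcal/mol off the value at B3LYP-D3(BJ)/def2-SVP, and the result estimates its reaction energy at ωB97M-V/def2-TZVP, with a margin of 2.4 kcal/mol (how far the span above reaches from its median); it is the shift's spread that the margin measures: how near either level comes to the true value is another matter. This step by the rule: -39.7 kcal/mol less 7.2 kcal/mol comes to -46.9 kcal/mol; the calculation at ωB97M-V/def2-TZVP has -45.9 kcal/mol, a gap of 1.0 kcal/mol, inside the margin.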